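`CC[N:4]=[N+:2]=[N-:5].COC(=O)CC[C:9]#[CH:1]>>CC[n:4]1[n:2][n:5][c:9](CCC(=O)OC)[cH:1]1`

`CC[N:4]=[N+:2]=[N-:5].FC(F)(F)OC[C:9]#[CH:1]>>CC[n:4]1[n:2][n:5][c:9](COC(F)(F)F)[cH:1]1`

One class holds both reactions shown: taken from left to right as drawn, either one is a 1,3-dipolar cycloaddition of an azide to an alkyne.

Both members start from the same azide on the left-hand side: ethyl on N4, N2 in the middle, N5 at the free end. Its partner in each case is a terminal alkyne, with hydrogen on C1 and a methylene on C9. That makes two molecules on the left and one on the right: a five-membered ring of three nitrogens in a row and two carbons. Two new bonds close that ring, N4-C1 and N5-C9, the same pair in both members. Gone from the right-hand side are the triple bond between C1 and C9 and the azide's two cumulated double bonds, N4-N2 and N2-N5; each of these atom pairs remains bonded as a ring edge. The one change between the members is the group on the methylene at C9. In the (methoxycarbonyl)methyl member it is a second methylene carrying a methyl ester; in the trifluoromethoxy member it is an oxygen carrying a trifluoromethyl group. On the left the group sits one carbon away from C9, an alkyne carbon. On the right it sits one carbon away from C9, now a ring carbon. It stands on no atom whose bonds change and next to none: the methylene lies between.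

Which member has the lower, that is the more negative, reaction energy is said only for differences above 1.0 kcal/mol; for both members the reaction energy is taken between the separate, relaxed molecules of the two sides, right-hand side less left-hand side; only the medium changes; the reaction energies stay electronic and at B3LYP-D3(BJ)/def2-SVP; reactants and products keep their gas-phase structures, and the solvent model is applied to these in a single-point calculation.

In the gas phase the (methoxycarbonyl)methyl member shows a reaction energy of -77.2 kcal/mol, the trifluoromethoxy member one of -78.8 kcal/mol: a difference of 1.6 kcal/mol, and the trifluoromethoxy member lies lower.

Taken in a conductor-like polarizable continuum model of acetonitrile, the reaction energy is -78.0 kcal/mol in the (methoxycarbonyl)methyl member's case and -79.8 kcal/mol in the trifluoromethoxy member's; the two differ by 1.8 kcal/mol, with the trifluoromethoxy member the lower.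

The trifluoromethoxy member's reaction energy less the (methoxycarbonyl)methyl member's equals the energy of an exchange on paper, in which the trifluoromethoxy member's reaction runs forwards and the (methoxycarbonyl)methyl member's backwards.

On going from the gas phase to the conductor-like model of acetonitrile the reaction energy of the (methoxycarbonyl)methyl member shifts by -0.8 kcal/mol, the one of the trifluoromethoxy member by -1.0 kcal/mol; the difference was -1.6 kcal/mol and becomes -1.8 kcal/mol: a change of 0.2 kcal/mol.

The count for this class covers 420 pairs built from 327 reactions: 0.4 kcal/mol is the median size of a difference's change, 1.2 kcal/mol that of a reaction energy's shift; in eight pairs out of ten the change is 1.0 kcal/mol or less; ranking is possible in the gas phase for 264 pairs: in the conductor-like model of acetonitrile the ranking comes out the same in 215, opposite in 1, too close to call in 48; that count includes this pair.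

On a further pair from this class, the difference in the gas phase serves as the estimate in the conductor-like model of acetonitrile, to within 1.0 kcal/mol eight times out of ten; the lower member stays the lower in 215 of 264 pairs that can be ranked; the 0.4 kcal/mol of a difference compares with 1.2 kcal/mol for a reaction energy on its own: at least double; what is measured is the change of medium, not the error of the continuum model.

This pair's own difference changes by 0.2 kcal/mol between the two settings, within the rule's 1.0 kcal/mol; the ranking is the same both times: the trifluoromethoxy member lies lower in the gas phase and in the conductor-like model of acetonitrile.

How often such an estimate holds was counted on some computed cases of the class; for further cases it may hold less often.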